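Which groups sit on or next to the reacting atoms in `CC(C)(C)O[C:5]1=[C:3](C)[N:7](C)[C:4](=[O:6])[C:2]1=O>>CC(C)(C)O[C:5](/[C:3](C)=[N:7]/C)=[C:2]=O.[C-:4]#[O+:6]`? C5 carries a tert-butoxy group, bound through its oxygen, and its neighbour C3 carries a methyl group. N7 carries a methyl group as well. C2 and C4 carry no alkyl group: each is a carbonyl carbon, C2 with its ketone oxygen and C4 with O6.

As drawn, from left to right, this step is a loss of carbon monoxide from a pyrrole-2,3-dione to an imidoylketene.

How is the reactant built? The reactant `C[C:3]1=[C:5](OC(C)(C)C)[C:2](=O)[C:4](=[O:6])[N:7]1C` is a five-membered ring of one nitrogen and four carbon atoms. Going round it, N7 is bonded to C3 and to C4, C4 is bonded to C2, C2 to C5, and C5 to C3 by a double bond. The two carbonyl carbons are neighbours in the ring, and C4 is also the amide carbon, bonded to N7.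

Which bonds break? Two of them: N7-C4 and C4-C2. These are the two ring bonds at C4. With both of them broken, C4 leaves with O6 as carbon monoxide, `[C-]#[O+]`, and the ring is open. No new bond joins two atoms that stood apart in the reactant.

What becomes of the atoms left behind? They make up the imidoylketene `C/[N:7]=[C:3](\C)[C:5](=[C:2]=O)OC(C)(C)C`, an open chain that runs from C2 through C5 and C3 to N7. N7-C3 rises to a double bond, so C3 with its methyl group and N7 with its methyl group form an imine unit. C2-C5 rises to a double bond, and C5-C3 drops to a single bond. C2 keeps its oxygen, so C5, C2 and that oxygen form the ketene unit, and the tert-butoxy group stays on C5. In the departing fragment, C4-O6 is drawn as a double bond in the reactant and as a triple bond in carbon monoxide.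

How far have N7-C4 and C4-C2 come at the saddle point?

How far a bond has come means the share that it has made of its change in Wiberg bond order between the path's two ends; energies are electronic, at B3LYP-D3(BJ)/def2-SVP, in the gas phase, counted from the minimum at the reactant end of the path. 51.9 kcal/mol up to the saddle point, +44.8 kcal/mol from end to end of the path. The saddle point has N7-C4 at 2.16 Å (bond order 0.28) and C4-C2 at 2.37 Å (bond order 0.18). There the two breaking bonds have come 78% of their way on the mean; in its class, 49 steps computed alike, the median is 75% and eight of ten lie between 71% and 78%: this step lies at the upper edge of that span, within a point of its end. Halved at the median of their reaction energies, +39.7 kcal/mol, these steps show a median of 73% at the saddle points of the less uphill half and of 75% in the other half: in this class the bonds have come less far at the saddle points of the less uphill steps; this step is of the more uphill half. Three classes, computed alike and ordered by their median reaction energies, each with that median and, behind it, the median of how far the bonds have come at its saddle points: a 1,3-dipolar cycloaddition of an azomethine imine to an alkene, 120 steps: -37.5 kcal/mol, 31%; a 1,3-dipolar cycloaddition of an azimine to an alkene, 45 steps: -26.9 kcal/mol, 39%; this step's class, 49 steps: +39.7 kcal/mol, 75%. On a next step of this step's class allow for 4 points to either side of the class's median: eight of ten or more of its steps lie within that; less far the less uphill that next step is. B3LYP-D3(BJ)/def2-SVP puts this step's reaction energy too high: on the same geometries ωB97M-V/def2-TZVP gives +36.1 kcal/mol. At ωB97M-V/def2-TZVP the median reaction energy for this step's class would be about +31 kcal/mol in place of +39.7 kcal/mol.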